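The ethyl member: `CC[C:9](=[O:8])[C:3](C)(C)[B:1](OC)OC>>CC[C:9]([O:8][B:1](OC)OC)=[C:3](C)C`. The trifluoromethyl member: `CO[B:1](OC)[C:3](C)(C)[C:9](C(F)(F)F)=[O:8]>>CO[B:1](OC)[O:8][C:9](C(F)(F)F)=[C:3](C)C`. Each of the two reactions drawn here, read from left to right, is a 1,3-shift of boron from carbon to oxygen in an alpha-boryl ketone.

A single group separates the two structures: the ethyl member has an ethyl group on the carbonyl carbon C9, and the trifluoromethyl member has a trifluoromethyl group in that position. Everything else is common to both. Each reactant is a ketone in which C9 is double-bonded to O8. The remaining substituent on C9 is C3, a carbon bearing two methyl groups and B1, the boron of a dimethoxyboryl group. In both reactions B1-O8 forms and B1-C3 breaks, so boron passes from carbon to oxygen and keeps its two methoxy groups. C9-O8 drops to a single bond, and C3-C9 rises to a double bond. The changed group stands directly on C9, the atom between C3 and O8, and its own atoms take part in neither the bond that forms nor the bond that breaks. Each product is an enol borate: C3 retains its two methyl groups and is double-bonded to C9, which carries O8 and the ethyl or trifluoromethyl group. B1 ends with three oxygen neighbours: O8 and the two methoxy oxygens.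

The barriers are given at B3LYP-D3(BJ)/def2-SVP, in the gas phase, all of them; the geometries come from B3LYP-D3(BJ)/def2-SVP for both kinds of energy, the harmonic frequencies from the same level; a gap is called only where it is larger than 1.0 kcal/mol; both members' barriers are counted from the reactant at its lowest located minimum; a free energy here means 298.15 K and an ideal gas at 1 atm for every molecule. In electronic energy one finds a barrier of 26.5 kcal/mol for the ethyl member and of 33.0 kcal/mol for the trifluoromethyl member; between the two lies a gap of 6.5 kcal/mol, the ethyl member being the lower. The barriers in free energy are 25.0 kcal/mol for the ethyl member and 30.5 kcal/mol for the trifluoromethyl member; between the two lies a gap of 5.5 kcal/mol, the ethyl member being the lower. From electronic energy to free energy the ethyl member's barrier moves by -1.5 kcal/mol and the trifluoromethyl member's by -2.5 kcal/mol; with its sign, as the trifluoromethyl member's barrier less the ethyl member's, the gap reads +6.5 kcal/mol and then +5.5 kcal/mol: a move of 1.0 kcal/mol. Among 30 counted pairs that 35 reactions of the class form, the same change of the kind of energy moves a barrier by 1.4 kcal/mol in the median and a pair's gap by 1.0 kcal/mol, sizes without sign; eight of ten gaps move by 2.0 kcal/mol or less; 23 of the pairs have a gap that is called in electronic energy: in free energy the order is kept in 19 of these, turned round in none and too close to call in 4; this pair is one of those counted. If a further pair of this class is in question, the gap in electronic energy stands for the gap in free energy, give or take 2.0 kcal/mol in eight cases of ten; the barriers themselves move somewhat further: 1.4 kcal/mol in the median against 1.0 kcal/mol, less than twice as far; these numbers are on the change of the kind of energy alone, not on how true the harmonic treatment is. The gap of this pair moves by 1.0 kcal/mol, which lies within the 2.0 kcal/mol that covers eight cases of ten; the order of the two holds, with the ethyl member the lower in electronic energy as in free energy.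

How often such an estimate holds was counted on some computed cases of the class; for further cases it may hold less often.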